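Which bonds between the labelled atoms have to be made and broken in `N#C[C:6]1=[C:9](C#N)[C@@:1]2(c3cccnc3)[CH:5]=[CH:8][C@@H:2]1[CH2:11][CH2:4]2>>N#C[c:6]1[c:9](C#N)[c:1](-c2cccnc2)[cH:5][cH:8][cH:2]1.[CH2:11]=[CH2:4]`? Two bonds break: C1-C4 and C2-C11. No bond forms between atoms that were unbonded at the start. The remaining changes lie in bonds that are present on both sides of the arrow or, for C11-C4, in a bond that stays between the same two atoms.

The step drawn here, read from left to right, is a retro-Diels-Alder loss of an alkene from a bicyclooctadiene to an arene.

What is the starting molecule? The reactant `N#C[C:6]1=[C:9](C#N)[C@@:1]2(c3cccnc3)[CH:5]=[CH:8][C@@H:2]1[CH2:11][CH2:4]2` has two bridgehead carbons, C1 and C2, joined by three bridges of two carbons each. One bridge runs through C9 and C6, a second through C5 and C8, and a third through C4 and C11. The bond between C9 and C6 and the bond between C5 and C8 are drawn double, whereas the bond between C11 and C4 is drawn single. Any two of the bridges, with the two bridgeheads, close a six-membered ring.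

What does the molecule bear at the reacting atoms? C1 carries a pyridine ring, attached through one of that ring's carbons, and C2 carries a hydrogen. C9 and C6 each carry a cyano group, so C9 has its cyano group next to the pyridine-bearing bridgehead, and C6 has its cyano group next to the hydrogen-bearing one. C5 and C8 carry one hydrogen each. C4 and C11 are plain methylene groups, and the bridge that they form has no substituent.

What comes out at the other end? C11-C4 rises to a double bond, and the two methylene carbons leave as ethene, `C=C`. The six carbons C1, C9, C6, C2, C8 and C5 remain joined in their ring, which is the ring of the arene `N#C[c:6]1[cH:2][cH:8][cH:5][c:1](-c2cccnc2)[c:9]1C#N`. C1-C9, C1-C5, C6-C2 and C2-C8 gain double-bond character, and C9-C6 and C8-C5 become bonds of the arene ring. The pyridine ring stays on C1, and the cyano groups stay on C9 and C6, which gives three neighbouring substituted ring carbons. C5, C8 and C2 each keep a hydrogen.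

Counted from the minimum at the reactant end of the path, the energies are electronic, at B3LYP-D3(BJ)/def2-SVP in the gas phase; how far a bond has come is measured by the share made of its change in Wiberg bond order from end to end of the path. 27.8 kcal/mol up to the saddle point, -5.7 kcal/mol from end to end of the path. The saddle point has C1-C4 at 2.19 Å (bond order 0.42) and C2-C11 at 2.02 Å (bond order 0.51).

51%: so far, on the mean, the two breaking bonds have come at the saddle point; over 43 steps of the class, computed alike, the median is 50%, and the middle eight tenths run from 49% to 50%: this step lies at the upper edge of that span, within a point of its end. These steps split at their median reaction energy, -10.3 kcal/mol: the more downhill half has its saddle points at a median of 49%, the other half at 50%: within a point of each other: in this class the two halves do not part; this step is of the less downhill half. Its class beside two others computed alike, in the order of their median reaction energies; each gives that median and the median of how far the bonds have come at the saddle points: a 1,3-dipolar cycloaddition of an azide to an alkyne, 145 steps: -66.6 kcal/mol, 22%; this step's class, 43 steps: -10.3 kcal/mol, 50%; a cheletropic loss of sulfur dioxide from a 3-sulfolene to a diene, 408 steps: +1.1 kcal/mol, 54%. Eight of ten or more of the steps of this step's class keep within one point of its median; allow for as much on a next step of the class. At the more reliable ωB97M-V/def2-TZVP the median reaction energy for the cheletropic loss of sulfur dioxide from a 3-sulfolene to a diene would be about +14 kcal/mol in place of +1.1 kcal/mol.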